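I start with the atoms that react and what sits on them. The ring in `O=[S:8]1(=O)[CH2:4][C:1](OC(F)(F)F)=[C:5](C(F)(F)F)[CH2:7]1` has five members: S8, C4, C1, C5 and C7. S8 carries two oxygens and is bonded to C4 and to C7. C4 and C7 are methylene carbons. C1 and C5 share the double bond of the ring. C5 bears a trifluoromethyl group in all four members. C1 bears the group that varies. That group stands on an atom of the double bond, and C1 is bonded to C4 and to C5. C7 is bonded to C5 and shares no bond with C1.

Now I write the reaction out for the trifluoromethoxy member: `O=[S:8]1(=O)[CH2:4][C:1](OC(F)(F)F)=[C:5](C(F)(F)F)[CH2:7]1>>O=[S:8]=O.FC(F)(F)O[C:1](=[CH2:4])[C:5](C(F)(F)F)=[CH2:7]`. The other three members run the same way, each with its own group on C1. Two bonds break, C4-S8 and C7-S8, and sulfur dioxide leaves. C4-C1 rises to a double bond. C5-C7 rises to a double bond as well. C1-C5 drops to a single bond. What remains is a diene. All five changes belong to the same step, and I treat them that way from here on.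

Next I sort the members by what is drawn on C1. In `O=[S:8]1(=O)[CH2:4][C:1](Br)=[C:5](C(F)(F)F)[CH2:7]1` a bromine stands directly on C1. In the trifluoromethoxy member an oxygen stands on C1, and that oxygen carries its own trifluoromethyl group. That makes my first group: bromo and trifluoromethoxy, each joined to C1 through an atom other than carbon. My second group has a phenyl ring on C1, joined through carbon. In `O=[S:8]1(=O)[CH2:4][C:1](c2ccccc2Cl)=[C:5](C(F)(F)F)[CH2:7]1` the chlorine stands on the ring carbon next to the one bonded to C1. In `O=S1(=O)CC(c2cc(F)cc(F)c2)=C(C(F)(F)F)C1` the two fluorines each stand one ring carbon away from that bonded carbon. So the chlorine is the close one of these halogens, and the two fluorines are set back.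

I have my questions ready. How high is the barrier in each member? Which other quantity changes from member to member along with it? How long is a breaking bond at the transition state? How evenly do the bonds change? I take them one at a time and leave each open until I reach it.

The barriers come now, and I fix the convention for them: barriers are counted from the reactant at its lowest located minimum; unless something else is named they are given in electronic energy, in the gas phase, at ωB97M-V/def2-TZVP//B3LYP-D3(BJ)/def2-SVP. I take the members in pairs. In the calculation, the barrier in electronic energy above the reactant at its lowest located minimum at ωB97M-V/def2-TZVP//B3LYP-D3(BJ)/def2-SVP in the gas phase for the trifluoromethoxy member, 33.2 kcal/mol, and that for the 3,5-difluorophenyl member, 33.9 kcal/mol, are about the same. For the remaining pair, the barrier in electronic energy above the reactant at its lowest located minimum at ωB97M-V/def2-TZVP//B3LYP-D3(BJ)/def2-SVP in the gas phase for the 2-chlorophenyl member, 34.5 kcal/mol, and that for the bromo member, 34.6 kcal/mol, are about the same. Across the four members there is a range of 1.4 kcal/mol between the lowest and the highest value of the barrier in electronic energy above the reactant at its lowest located minimum at ωB97M-V/def2-TZVP//B3LYP-D3(BJ)/def2-SVP in the gas phase in the series.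

I move on to one other quantity, the reaction energy. What does it take to get from the ring to the separate diene and sulfur dioxide in each member? In rising order of the reaction energy in electronic energy between the separate, relaxed molecules of the two sides at ωB97M-V/def2-TZVP//B3LYP-D3(BJ)/def2-SVP in the gas phase: the trifluoromethoxy member, 12.8 kcal/mol, and the bromo member, 13.7 kcal/mol, about the same; the 3,5-difluorophenyl member, 15.7 kcal/mol; the 2-chlorophenyl member, 17.0 kcal/mol. I keep that order next to the pairs of barriers and go on.

Now a length. C4-S8 sits next to C1, the atom that bears the varied group. How long is it at the saddle point in each member? In rising order of the length of C4-S8 at the transition state: the 3,5-difluorophenyl member, 2.19 Å; the 2-chlorophenyl member, 2.23 Å, and the bromo member, 2.23 Å, about the same; the trifluoromethoxy member, 2.29 Å.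

A length alone leaves me short of the progress of the bonds, and I want that next. I define my terms: charges are IAO charges and bond orders are Wiberg bond orders in the IAO basis, at B3LYP-D3(BJ)/def2-SVP. Where on the way from ring to products does the saddle point stand? The transition state is central in all four members. How far have the breaking bonds come in each member? The two breaking bonds have made 55% of their change in bond order on average at the transition state of the trifluoromethoxy member, and the two breaking bonds have made 54% of their change in bond order on average at the transition state of the 3,5-difluorophenyl member. Likewise, the two breaking bonds have made 54% of their change in bond order on average at the transition state of the 2-chlorophenyl member, and the two breaking bonds have made 54% of their change in bond order on average at the transition state of the bromo member.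

I look closer at one member, the one with oxygen on C1. How do its two breaking bonds stand relative to each other? C7-S8 and C4-S8 are about equally far along at the transition state of the trifluoromethoxy member.

Now the evenness of the whole change, member by member. The calculation assigns a synchronicity of 0.96 at the transition state of the trifluoromethoxy member and a synchronicity of 0.87 at the transition state of the 3,5-difluorophenyl member. Beside these I put a synchronicity of 0.92 at the transition state of the 2-chlorophenyl member and a synchronicity of 0.87 at the transition state of the bromo member.

One more quantity remains, and I pick a single atom for it. C4 is the methylene carbon next to the varied position. What charge does it carry at the saddle point in each member? The optimised structures give a charge of -0.36 e on C4 at the transition state of the trifluoromethoxy member and a charge of -0.35 e on C4 at the transition state of the bromo member. Alongside them stand a charge of -0.34 e on C4 at the transition state of the 3,5-difluorophenyl member and a charge of -0.33 e on C4 at the transition state of the 2-chlorophenyl member.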